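What happens in `CC(=O)[N-:5][N+:7](C)=[CH2:9].C[C:8]#[C:4]c1ccoc1>>CC(=O)[N:5]1[N:7](C)[CH2:9][C:4](c2ccoc2)=[C:8]1C`, and how high is the barrier?

An acetyl group sits on N5, which carries the formal negative charge. Next to it stands N7, with a methyl group and the formal positive charge, and N7 is doubly bonded to the methylene carbon C9. In the other molecule, C4 and C8 are joined by the triple bond; a furan ring sits on C4 and a methyl group on C8. As drawn, from left to right, this step is a 1,3-dipolar cycloaddition of an azomethine imine to an alkyne. Partner A is `[CH2:9]=[N+:7](C)[N-:5]C(C)=O`, which bears N5, N7 and C9, and partner B is `C[C:8]#[C:4]c1ccoc1`, which bears C4 and C8. C9-C4 forms and N5-C8 forms. C9-N7 drops to a single bond, and the triple bond C4-C8 becomes a double bond. The product as drawn holds a five-membered ring.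

From these structures one would expect C9-C4 to run ahead of N5-C8 at the transition state. The forecaster reasoned that the acetyl group on N5 would tie up its lone pair and leave N5 lagging. The forecaster pictured the methylene carbon C9 reaching toward C4 as the leading contact. It expected the C9-C4 distance at the transition state to come out clearly shorter than the N5-C8 distance. The forecaster thought that the acetyl group on the dipole and the two substituents on the alkyne would push the barrier up. The forecaster judged that the furan ring would help.

Now the transition state. The optimised structure has lengths of 2.19 Å for C9-C4 and 2.34 Å for N5-C8 at the transition state. The forecast of 2.20 Å for C9-C4 came out 0.01 Å too long, which counts as a hit. The forecast of 2.48 Å for N5-C8 came out 0.14 Å too long, which counts as a hit. The path ends with C9-C4 at 1.52 Å at the product end of the path and N5-C8 at 1.42 Å.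

Bond orders are Wiberg bond orders in the IAO basis and charges are IAO charges, at B3LYP-D3(BJ)/def2-SVP. How far have the bonds come at this point? The forming bonds show C9-C4 with a bond order of 0.31 at the transition state and N5-C8 with a bond order of 0.24. The drawn multiple bonds show C9-N7 with a bond order of 1.43 and C4-C8 with a bond order of 2.40. The two forming bonds have made 27% of their change in bond order on average. The transition state is early, and the path has a single stage. On the sequence of the two forming bonds, the blind forecast that C9-C4 would be further along than N5-C8 at the transition state has the numbers leaning in its favour: they put C9-C4 ahead, though not by enough on every measure for a firm call.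

The height of the climb comes next, and energies are given in electronic energy at ωB97M-V/def2-TZVP//B3LYP-D3(BJ)/def2-SVP in the gas phase and a barrier is counted from the separated molecules, unless something else is named. The calculation gives a barrier of 15.3 kcal/mol at ωB97M-V/def2-TZVP//B3LYP-D3(BJ)/def2-SVP in the gas phase, in electronic energy, above the separated molecules. The blind forecast of 16.0 kcal/mol for the barrier in electronic energy above the separated molecules at ωB97M-V/def2-TZVP//B3LYP-D3(BJ)/def2-SVP in the gas phase came out 0.7 kcal/mol too high, which counts as a hit.

Which pair of frontier orbitals lies closer? The gap from the HOMO of partner B to the LUMO of partner A at B3LYP-D3(BJ)/def2-SVP, 4.3 eV, is smaller than the gap from the HOMO of partner A to the LUMO of partner B at B3LYP-D3(BJ)/def2-SVP, 5.8 eV.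

What does it cost to bend the two partners into shape, and what do they return? The 13.4 kcal/mol of electronic energy to distort partner A, the 13.0 kcal/mol of electronic energy to distort partner B and the electronic interaction energy of -15.7 kcal/mol between them add up to the barrier of 10.7 kcal/mol in electronic energy above the separated molecules at B3LYP-D3(BJ)/def2-SVP in the gas phase.

Where does the step end? The computed balance of the whole step is a reaction energy of -62.3 kcal/mol at ωB97M-V/def2-TZVP//B3LYP-D3(BJ)/def2-SVP in the gas phase, in electronic energy, between the separate, relaxed molecules of the two sides.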